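The question is how high the barrier is for the ring closure of the diazo compound `COc1ccc([CH:2]=[N+:3]=[N-:7])cc1` with the bromoalkyne `C[C:5]#[C:1]Br`, and what that height depends on when the kind of energy changes.

In the diazo compound, C2 carries a hydrogen and a ring with a methoxy group in the para position, and it is joined to N3, which is joined to the terminal N7. In the alkyne, C5 carries a methyl group and C1 carries a bromine atom. Two bonds form, C2-C5 and N7-C1, and they close a ring of five atoms. C2-N3 drops to a single bond. C5-C1 is a triple bond in the alkyne and a double bond in the product.

The forecaster reasoned that the methoxy group feeds electron density through the ring to C2. It reasoned that the bromine on C1 polarizes the triple bond. The forecaster expected this match of the two partners to place the barrier somewhat below the middle of the usual range for such additions. The forecaster reasoned that two new sigma bonds would replace weaker pi bonding and that the diazo group would be consumed. It expected a strongly favourable reaction energy, tempered by the lost conjugation between the aryl ring and C2.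

Now to the energies: unless something else is named, an energy here is an electronic energy at ωB97M-V/def2-TZVP on geometries from B3LYP-D3(BJ)/def2-SVP in the gas phase, and a barrier is counted from the separated molecules. For the climb to the saddle point, the calculation finds a barrier in electronic energy above the separated molecules at ωB97M-V/def2-TZVP//B3LYP-D3(BJ)/def2-SVP in the gas phase that comes to 16.3 kcal/mol. The blind forecast of 15.0 kcal/mol for the barrier in electronic energy above the separated molecules at ωB97M-V/def2-TZVP//B3LYP-D3(BJ)/def2-SVP in the gas phase was 1.3 kcal/mol too low, which counts as a hit. The overall change is a -58.6 kcal/mol reaction energy in electronic energy between the separate, relaxed molecules of the two sides at ωB97M-V/def2-TZVP//B3LYP-D3(BJ)/def2-SVP in the gas phase. For this overall change, the blind forecast of -40.0 kcal/mol for the reaction energy in electronic energy between the separate, relaxed molecules of the two sides at ωB97M-V/def2-TZVP//B3LYP-D3(BJ)/def2-SVP in the gas phase was 18.6 kcal/mol too high.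

The same saddle point can be quoted in other kinds of energy. The vibrational zero point gives a barrier in electronic energy with zero-point energy above the separated molecules at ωB97M-V/def2-TZVP//B3LYP-D3(BJ)/def2-SVP in the gas phase that comes to 17.2 kcal/mol. The next kind on the ladder gives a barrier in enthalpy above the separated molecules at ωB97M-V/def2-TZVP//B3LYP-D3(BJ)/def2-SVP in the gas phase that comes to 16.8 kcal/mol.

The free energy of activation is the difference in Gibbs free energy between the transition state and the starting molecules, at a stated temperature and standard state.

The harmonic treatment yields a barrier in free energy (harmonic, 1 atm) above the separated molecules at ωB97M-V/def2-TZVP//B3LYP-D3(BJ)/def2-SVP in the gas phase that comes to 28.5 kcal/mol. Going from electronic energy to free energy (harmonic, 1 atm) at B3LYP-D3(BJ)/def2-SVP in the gas phase raises the barrier, counted from the separated molecules, by 12.3 kcal/mol. Treating the low modes after Grimme yields a barrier in free energy (low modes after Grimme, 1 atm) above the separated molecules at ωB97M-V/def2-TZVP//B3LYP-D3(BJ)/def2-SVP in the gas phase that comes to 29.7 kcal/mol. The standard state is the last choice. The harmonic treatment then comes to a barrier in free energy (harmonic, 1 M) above the separated molecules at ωB97M-V/def2-TZVP//B3LYP-D3(BJ)/def2-SVP in the gas phase that comes to 26.6 kcal/mol. The treatment after Grimme ends at a barrier in free energy (low modes after Grimme, 1 M) above the separated molecules at ωB97M-V/def2-TZVP//B3LYP-D3(BJ)/def2-SVP in the gas phase that comes to 27.8 kcal/mol.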